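Look at the two molecules as drawn before you think of any energy. The diene `[CH2:5]=[CH:9][C:3](=[CH2:8])Cl` carries a chlorine on its inner carbon C3, and its two ends, C5 and C8, are plain methylene groups. The partner `[CH2:7]=[C:1](Cl)C=O` has a chlorine and an aldehyde group on C1, while C7 is again a methylene end. What has to happen? C5-C7 forms and C8-C1 forms, and the product `O=C[C@:1]1(Cl)[CH2:7][CH2:5][CH:9]=[C:3](Cl)[CH2:8]1` is a ring of six carbons. C9-C3 rises to a double bond. C5-C9, C3-C8 and C7-C1 each drop to a single bond. In the product C1 bears four carbon or chlorine neighbours and no hydrogen.

How high would you put the climb, seeing only this? The forecaster reasoned that the aldehyde group on C1 pulls electron density away and lets the diene react readily, and that the chlorine on C1 adds to this pull. It thought that the chlorine on C3 leaves the diene reactive enough. Small penalties were expected from the exo arrangement and from joining C1 to C8, the end next to C3. For the reaction energy the forecaster argued that turning two pi bonds into two sigma bonds should release much energy, and that the fully substituted C1 should take a little of it back.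

Now you need a convention: unless something else is named, an energy here is an electronic energy at ωB97M-V/def2-TZVP on geometries from B3LYP-D3(BJ)/def2-SVP in the gas phase, and a barrier is counted from the separated molecules. For the saddle point, a ring of six reacting atoms, the calculation finds a barrier of 17.3 kcal/mol in electronic energy above the separated molecules at ωB97M-V/def2-TZVP//B3LYP-D3(BJ)/def2-SVP in the gas phase. On this climb, the blind forecast of 17.0 kcal/mol for the barrier in electronic energy above the separated molecules at ωB97M-V/def2-TZVP//B3LYP-D3(BJ)/def2-SVP in the gas phase lies 0.3 kcal/mol under the calculated value and counts as a hit. Across the whole step comes a reaction energy in electronic energy between the separate, relaxed molecules of the two sides at ωB97M-V/def2-TZVP//B3LYP-D3(BJ)/def2-SVP in the gas phase that comes to -49.4 kcal/mol. The blind forecast of -36.0 kcal/mol for the reaction energy in electronic energy between the separate, relaxed molecules of the two sides at ωB97M-V/def2-TZVP//B3LYP-D3(BJ)/def2-SVP in the gas phase lies 13.4 kcal/mol over the calculated value.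

Is that the only barrier you can quote for this saddle point? There are others, one for each kind of energy. Zero-point energy is the vibrational energy that a molecule keeps even in its lowest state. Including it, you get a barrier of 18.9 kcal/mol in electronic energy with zero-point energy above the separated molecules at ωB97M-V/def2-TZVP//B3LYP-D3(BJ)/def2-SVP in the gas phase. The next kind is enthalpy: going from electronic energy to enthalpy at B3LYP-D3(BJ)/def2-SVP in the gas phase moves the barrier, counted from the separated molecules, by 1.0 kcal/mol, which counts as about the same. Then the free energy: going from electronic energy to free energy (harmonic, 1 atm) at B3LYP-D3(BJ)/def2-SVP in the gas phase raises the barrier, counted from the separated molecules, by 14.6 kcal/mol. What if the low modes are treated differently? You then quote a barrier of 32.6 kcal/mol in free energy (low modes after Grimme, 1 atm) above the separated molecules at ωB97M-V/def2-TZVP//B3LYP-D3(BJ)/def2-SVP in the gas phase. Change the standard state as well, and the same saddle point has a barrier of 30.7 kcal/mol in free energy (low modes after Grimme, 1 M) above the separated molecules at ωB97M-V/def2-TZVP//B3LYP-D3(BJ)/def2-SVP in the gas phase.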